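The bonds to look for in `CC(=O)[C:5]#[N+:1][S-:4].C[C:8](c1c(F)c(F)c(F)c(F)c1F)=[O:6]>>CC(=O)[C:5]1=[N:1][S:4][O:6][C@@:8]1(C)c1c(F)c(F)c(F)c(F)c1F` are C5-C8 and S4-O6, both new, and the drawing breaks none outright. C8-O6 drops to a single bond. C5-N1 is drawn triple on the left and double on the right. On the left N1 carries a formal plus charge and S4 a formal minus charge, and on the right both charges are gone. C5 keeps its acetyl group throughout, while C8 keeps its methyl group and its ring with five fluorines. The drawn product is a ring of five atoms: carbon, nitrogen, sulfur, oxygen and carbon in turn.

The step drawn here, read from left to right, is a 1,3-dipolar cycloaddition of a nitrile sulfide to a carbonyl group. This way round is one of two ways in which these two partners could add; calculation alone does not settle which way such partners take in an experiment.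

Anyone thinking of trying this wants one number to plan around. How high is the saddle point between these two partners? And which height is meant, when one saddle point can be quoted in several kinds of energy?

First the ground rules: here the level is ωB97M-V/def2-TZVP//B3LYP-D3(BJ)/def2-SVP in the gas phase, energies are told in electronic energy and a barrier is measured from the separated molecules, save where something else is named. On that footing the step shows a barrier of 15.6 kcal/mol above the separated molecules, in electronic energy at ωB97M-V/def2-TZVP//B3LYP-D3(BJ)/def2-SVP in the gas phase. That bare electronic figure is the place to start.

From here on the structures stay as they are: same saddle point, same two separated molecules, and only the kind of energy changes. With zero-point energy put in, the step carries a barrier of 16.5 kcal/mol above the separated molecules, in electronic energy with zero-point energy at ωB97M-V/def2-TZVP//B3LYP-D3(BJ)/def2-SVP in the gas phase. Enthalpy comes next, with a barrier of 15.9 kcal/mol above the separated molecules, in enthalpy at ωB97M-V/def2-TZVP//B3LYP-D3(BJ)/def2-SVP in the gas phase. Free energy is the next kind to read, and the step now shows a barrier of 31.1 kcal/mol above the separated molecules, in free energy (harmonic, 1 atm) at ωB97M-V/def2-TZVP//B3LYP-D3(BJ)/def2-SVP in the gas phase. With the low modes treated after Grimme, the calculation arrives at a barrier of 31.7 kcal/mol above the separated molecules, in free energy (low modes after Grimme, 1 atm) at ωB97M-V/def2-TZVP//B3LYP-D3(BJ)/def2-SVP in the gas phase.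

One choice remains. A free energy for dissolved molecules rests on a standard state, the agreed concentration at which every species is counted, in place of an agreed gas pressure. The harmonic treatment on that basis gives a barrier of 29.2 kcal/mol above the separated molecules, in free energy (harmonic, 1 M) at ωB97M-V/def2-TZVP//B3LYP-D3(BJ)/def2-SVP in the gas phase. The treatment of low modes after Grimme on that basis gives a barrier of 29.8 kcal/mol above the separated molecules, in free energy (low modes after Grimme, 1 M) at ωB97M-V/def2-TZVP//B3LYP-D3(BJ)/def2-SVP in the gas phase. Make the same comparison at the geometry level alone, and the barrier, counted from the separated molecules, rises by 14.2 kcal/mol when free energy (low modes after Grimme, 1 M) takes the place of electronic energy at B3LYP-D3(BJ)/def2-SVP in the gas phase.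

Where does the step lead once the ring is closed?

The step has a reaction energy of -22.9 kcal/mol between the minima at the two ends of the path, in electronic energy at ωB97M-V/def2-TZVP//B3LYP-D3(BJ)/def2-SVP in the gas phase. It also has a reaction energy of -7.0 kcal/mol between the minima at the two ends of the path, in electronic energy at B3LYP-D3(BJ)/def2-SVP in the gas phase.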